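The bonds to account for in `O=[C:7]=[C:8](F)F.C1CC1[C:1]#[CH:3]>>O=[C:7]1[C:8](F)(F)[CH:3]=[C:1]1C1CC1` are C8-C3 and C7-C1, and both form. C8-C7 drops to a single bond, and C1-C3, a triple bond on the left, ends as a double bond. As drawn, from left to right, this step is a [2+2] cycloaddition of a ketene with an alkyne to a cyclobutenone. What has to be known about this step? How high is its barrier, and which barrier is meant: in which kind of energy, counted from which zero?

Unless the sentence names something else, read every energy as electronic energy at ωB97M-V/def2-TZVP on geometries from B3LYP-D3(BJ)/def2-SVP in the gas phase and every barrier as measured from the separated molecules. On that convention the calculation finds a barrier of 8.5 kcal/mol at ωB97M-V/def2-TZVP//B3LYP-D3(BJ)/def2-SVP in the gas phase, in electronic energy, above the separated molecules.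

Does zero-point energy disturb that figure? With this term included, the step has a barrier of 8.8 kcal/mol at ωB97M-V/def2-TZVP//B3LYP-D3(BJ)/def2-SVP in the gas phase, in electronic energy with zero-point energy, above the separated molecules. The barrier, counted from the separated molecules, moves by 0.3 kcal/mol when electronic energy with zero-point energy takes the place of electronic energy at B3LYP-D3(BJ)/def2-SVP in the gas phase: the two values count as about the same. What about enthalpy? The saddle point now stands at a barrier of 8.5 kcal/mol at ωB97M-V/def2-TZVP//B3LYP-D3(BJ)/def2-SVP in the gas phase, in enthalpy, above the separated molecules. The barrier, counted from the separated molecules, moves by 0.0 kcal/mol when enthalpy takes the place of electronic energy at B3LYP-D3(BJ)/def2-SVP in the gas phase: the two values count as about the same.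

Free energy is the next test. The step comes out with a barrier of 20.3 kcal/mol at ωB97M-V/def2-TZVP//B3LYP-D3(BJ)/def2-SVP in the gas phase, in free energy (harmonic, 1 atm), above the separated molecules. The barrier, counted from the separated molecules, rises by 11.8 kcal/mol when free energy (harmonic, 1 atm) takes the place of electronic energy at B3LYP-D3(BJ)/def2-SVP in the gas phase. Does the handling of low modes matter? The treatment after Grimme brings a barrier of 21.3 kcal/mol at ωB97M-V/def2-TZVP//B3LYP-D3(BJ)/def2-SVP in the gas phase, in free energy (low modes after Grimme, 1 atm), above the separated molecules.

One more choice sits inside a free energy. The standard state of a free energy is the reference to which every species is held: a fixed pressure for a gas, a fixed concentration for a dissolved molecule. With the molar reference the step has a barrier of 18.4 kcal/mol at ωB97M-V/def2-TZVP//B3LYP-D3(BJ)/def2-SVP in the gas phase, in free energy (harmonic, 1 M), above the separated molecules. The other treatment of low modes gives a barrier of 19.4 kcal/mol at ωB97M-V/def2-TZVP//B3LYP-D3(BJ)/def2-SVP in the gas phase, in free energy (low modes after Grimme, 1 M), above the separated molecules.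

Where does the count begin? The two molecules can meet in a complex, and that minimum is a zero of its own. Counted from it, the saddle point has a barrier of 11.8 kcal/mol at ωB97M-V/def2-TZVP//B3LYP-D3(BJ)/def2-SVP in the gas phase, in electronic energy, above the complex of the two partners. The free energy from the same zero comes to a barrier of 14.5 kcal/mol at ωB97M-V/def2-TZVP//B3LYP-D3(BJ)/def2-SVP in the gas phase, in free energy (harmonic, 1 M), above the complex of the two partners. How far apart do the two zeros lie? Counted from the complex of the two partners the barrier in electronic energy at B3LYP-D3(BJ)/def2-SVP in the gas phase is 5.3 kcal/mol higher than counted from the separated molecules. One caution: in a basis of this size each partner borrows the other's basis functions once the two are close, which lowers the complex and the transition state by a few kcal/mol against the separated molecules (basis-set superposition).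

Where does the step lead? The path shows a reaction energy of -68.7 kcal/mol at B3LYP-D3(BJ)/def2-SVP in the gas phase, in electronic energy, between the minima at the two ends of the path. The step ends with a reaction energy of -70.6 kcal/mol at ωB97M-V/def2-TZVP//B3LYP-D3(BJ)/def2-SVP in the gas phase, in electronic energy, between the minima at the two ends of the path.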